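Bonds to make and break in `C[C:2]1=[CH:1][C@@H:9](C)[N:3]=[N:5][CH2:6]1>>C[C:2](/[CH:1]=[CH:9]/C)=[CH2:6].[N:3]#[N:5]`: C9-N3 and C6-N5 break, and every other change is a change of order between atoms already joined. C9-C1 rises to a double bond. C2-C6 rises to a double bond as well. C1-C2 drops to a single bond. N5-N3 starts as a double bond and ends as the triple bond of dinitrogen. No new pair of atoms gets joined here, and one molecule goes in while two come out.

Reading the reactant: the ring as drawn has six atoms, in the sequence C2, C1, C9, N3, N5, C6. C2 carries a methyl group and the double bond to C1. C9 is the stereocentre, with a hydrogen and a methyl group. C6 is a plain methylene. C9 and C6 are the two carbons attached to nitrogen, and the ring gets cut at those two places. That leaves two fragments: the four-carbon chain C6, C2, C1, C9 and the pair N3, N5.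

Electron bookkeeping with curly arrows on the drawn ring: the pair of C6-N5 goes into N5-N3, the pair of C9-N3 goes into C9-C1, and the second pair of C1-C2 goes into C2-C6. That makes three pairs in a closed loop. Neither side carries a formal charge. Both methyl groups stay on their carbons: the one on C2 ends on an inner carbon of the diene, the one on C9 at the end of the chain. The stereocentre at C9 is gone in the diene `[CH2:6]=[C:2](C)/[CH:1]=[CH:9]/C`, where C9-C1 is drawn trans, with C2 and the methyl group on opposite sides.

How high is the saddle point for all this?

No structure was relaxed in a solvent: each number there rests on single points at the gas-phase geometries and is set against the gas phase; energies are electronic, at B3LYP-D3(BJ)/def2-SVP, the barrier counted from the minimum at the reactant end of the path; 0.5 kcal/mol or less counts as about the same.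

The calculation finds a barrier of 9.8 kcal/mol in the gas phase for this step.

The two ends of the path are the structures drawn at the top: the ring on one side, the diene with dinitrogen on the other.

In acetonitrile the conductor-like model raises the barrier by 2.0 kcal/mol and SMD raises it by 2.6 kcal/mol.

In toluene the conductor-like model raises the barrier by 1.1 kcal/mol and SMD raises it by 1.5 kcal/mol.

Acetonitrile leaves the barrier 0.9 kcal/mol above where toluene leaves it, both in the conductor-like model.

Charges are IAO charges.

The labelled atoms are, as drawn, the ring carbons C1, C2, C6 and C9 and the ring nitrogens N3 and N5; at them C9-N3 and C6-N5 break, C9-C1 and C2-C6 rise to double bonds, C1-C2 drops to a single bond and N5-N3 ends as a triple bond.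

Signs aside, the labelled atoms bear about as much charge at the transition state as at the reactant end of the path.

Take 100 steps computed alike whose labelled atoms bear about as much charge, signs aside, at the transition state: acetonitrile in the conductor-like model lowers the barrier in 48 of them, leaves it about the same in 35 and raises it in 17; this step is among the 17 with the higher barrier; in SMD acetonitrile raises this step's barrier.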